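`[CH2:2]=[N+:8]=[N-:4].O=[N+]([O-])c1ccc([C:5]#[CH:7])cc1>>O=[N+]([O-])c1ccc([C:5]2=[CH:7][CH2:2][N:8]=[N:4]2)cc1`

`[CH2:2]=[N+:8]=[N-:4].CCO[C:5]#[CH:7]>>CCO[C:5]1=[CH:7][CH2:2][N:8]=[N:4]1`

The two reactions shown share their class: either one, taken from left to right as drawn, is a 1,3-dipolar cycloaddition of a diazo compound to an alkyne.

Both reactions start from one and the same diazo compound, a chain of the methylene carbon C2, N8 and N4 with a formal positive charge on N8 and a formal negative charge on N4. In both, the other molecule on the left-hand side is a terminal alkyne, with a hydrogen on C7 and the substituent on C5. The right-hand side of the 4-nitrophenyl member and of the ethoxy member is in each case a single molecule with a five-membered ring, which runs C5, C7, C2, N8, N4 and back to C5. Two bonds stand there that the left-hand side lacks: C2-C7 forms and N4-C5 forms. The triple bond C7-C5 drops to a double bond, the double bond C2-N8 drops to a single bond, and the formal charges on N8 and N4 are gone. The one group changed from member to member is the substituent on C5. The 4-nitrophenyl member carries a benzene ring joined to C5 through a ring carbon, with the nitro group at the para position; the ethoxy member carries an oxygen joined to C5, with the ethyl group on that oxygen. On the left-hand side this group sits directly on the alkyne carbon C5, an atom whose bonds change; on the right-hand side it stands on the same atom, now the ring atom between N4 and C7.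

Both reaction energies are defined alike: the difference between the separate, relaxed molecules of the two sides, with the left-hand side subtracted; the same structures, those optimised at B3LYP-D3(BJ)/def2-SVP, are used at both levels; the four reaction energies are electronic energies, computed for the gas phase; a difference of 1.0 kcal/mol or less is too close to call; above that, the lower reaction energy is the more negative or less positive one.

Taken at B3LYP-D3(BJ)/def2-SVP, the reaction energy is -56.4 kcal/mol in the 4-nitrophenyl member's case and -64.1 kcal/mol in the ethoxy member's; the ethoxy member's reaction energy is the lower of the two, by 7.7 kcal/mol.

The reaction energies at ωB97M-V/def2-TZVP are -58.1 kcal/mol (the 4-nitrophenyl member) and -66.0 kcal/mol (the ethoxy member); the two differ by 7.9 kcal/mol, with the ethoxy member the lower.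

The ethoxy member's reaction energy less the 4-nitrophenyl member's equals the energy of an exchange on paper, in which the ethoxy member's reaction runs forwards and the 4-nitrophenyl member's backwards.

On going from B3LYP-D3(BJ)/def2-SVP to ωB97M-V/def2-TZVP the reaction energy of the 4-nitrophenyl member shifts by -1.7 kcal/mol, the one of the ethoxy member by -1.9 kcal/mol; with its sign, the difference is -7.7 kcal/mol before and -7.9 kcal/mol after the change, 0.2 kcal/mol apart.

For 329 pairs from 315 reactions of the class, 0.5 kcal/mol is the median size of a difference's change, 2.5 kcal/mol that of a reaction energy's shift; in eight pairs out of ten the change is 1.6 kcal/mol or less; for the 261 pairs that can be ranked at B3LYP-D3(BJ)/def2-SVP, the ranking at ωB97M-V/def2-TZVP is the same in 236, reversed in 6 and too close to call in 19; this pair was itself counted.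

Given a further pair from this class, take the difference as it stands at B3LYP-D3(BJ)/def2-SVP and use that value at ωB97M-V/def2-TZVP: eight pairs out of ten stay within 1.6 kcal/mol; the ranking is kept in 236 of 261 ranked pairs; for a single reaction energy the median shift is 2.5 kcal/mol, two times the difference's 0.5 kcal/mol or more; agreement between the two settings is counted; the accuracy of either level is a separate matter.

The rule, applied to this pair, misses by 0.2 kcal/mol, within the 1.6 kcal/mol allowed; the ethoxy member stays the lower member, at B3LYP-D3(BJ)/def2-SVP and at ωB97M-V/def2-TZVP.

How often such an estimate holds was counted on some computed cases of the class; for further cases it may hold less often.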